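The trifluoromethyl member: `CO[C:9]1=[C:2](C)[C@H:10]2[C:3](=O)[O:8][C@:1]1(C(F)(F)F)[CH:4]=[CH:5]2>>O=[C:3]=[O:8].CO[c:9]1[c:1](C(F)(F)F)[cH:4][cH:5][cH:10][c:2]1C`

The methoxy member: `CO[C@:1]12[CH:4]=[CH:5][C@H:10]([C:3](=O)[O:8]1)[C:2](C)=[C:9]2OC>>CO[c:1]1[cH:4][cH:5][cH:10][c:2](C)[c:9]1OC.O=[C:3]=[O:8]`

Taken from left to right as drawn, each of the two reactions is a retro-Diels-Alder loss of carbon dioxide from the bicyclic adduct of a 2-pyrone and an alkyne.

Same in both, and worth fixing in my head: the left-hand side is one bicyclic molecule with two bridgeheads, C1 and C10, joined by three bridges of two atoms each. Two of the bridges are carbon pairs, C2-C9 and C4-C5, each drawn double. The third is the ester bridge, with carbonyl carbon C3 bonded to C10 and ring oxygen O8 bonded to C1. That makes three six-membered rings. The right-hand side is two molecules: carbon dioxide, built from C3, O8 and the carbonyl oxygen, and a benzene ring made of C1, C2, C4, C5, C9 and C10.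

Drawn bond changes, same for both members: C10-C3 and C1-O8 break, and no bond forms between atoms that were unbonded on the left. O8-C3 rises to a double bond. C1-C9, C4-C1, C10-C2 and C10-C5, drawn single on the left, gain double-bond character. C2-C9 and C5-C4, drawn double on the left, are ring bonds of the benzene ring on the right.

The one group that differs sits on C1: trifluoromethyl in the trifluoromethyl member, methoxy in the methoxy member. On the left it stands on a bridgehead, directly on an atom whose bond to O8 breaks. On the right it stands on ring carbon C1, next to C4 and next to C9, which bears a methoxy group in both members.

Lower means further towards the negative; at 1.0 kcal/mol or less apart, two reaction energies are too close to call; the same structures, those optimised at B3LYP-D3(BJ)/def2-SVP, are used at both levels; right-hand side less left-hand side, taken between the separate, relaxed molecules of the two sides: that is either member's reaction energy; only the level changes; the reaction energies stay electronic and in the gas phase.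

Taken at B3LYP-D3(BJ)/def2-SVP, the reaction energy is -49.5 kcal/mol in the trifluoromethyl member's case and -42.9 kcal/mol in the methoxy member's: a difference of 6.6 kcal/mol, and the trifluoromethyl member lies lower.

At ωB97M-V/def2-TZVP the trifluoromethyl member shows a reaction energy of -45.5 kcal/mol, the methoxy member one of -38.9 kcal/mol: the trifluoromethyl member is lower in reaction energy by 6.6 kcal/mol.

Run the methoxy member's reaction forwards and the trifluoromethyl member's backwards, on paper: the energy of that exchange is the methoxy member's reaction energy less the trifluoromethyl member's.

The step from B3LYP-D3(BJ)/def2-SVP to ωB97M-V/def2-TZVP changes the reaction energy of the trifluoromethyl member by +4.0 kcal/mol and that of the methoxy member by +4.0 kcal/mol: the difference stays at +6.6 kcal/mol, the same to the tenth.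

The count for this class covers 329 pairs built from 247 reactions: the median sizes are 3.7 kcal/mol for the shift of a reaction energy and 0.3 kcal/mol for the change of a difference; in eight pairs out of ten the change stays at 0.6 kcal/mol or less; 250 pairs can be ranked at B3LYP-D3(BJ)/def2-SVP, and at ωB97M-V/def2-TZVP the ranking is unchanged in 230, reversed in none and lost, as too close, in 20; this pair was itself counted for the class.

For one more pair from the class, take the difference at ωB97M-V/def2-TZVP to be its value at B3LYP-D3(BJ)/def2-SVP: within 0.6 kcal/mol of that value eight times out of ten; the lower member stays the lower in 230 of 250 pairs that can be ranked; one reaction energy alone shifts by 3.7 kcal/mol in the median, at least double the 0.3 kcal/mol of a difference; whether either level is right in itself, these counts do not say.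

The rule holds exactly here: the difference is the same to the tenth at both settings; the trifluoromethyl member stays the lower member, at B3LYP-D3(BJ)/def2-SVP and at ωB97M-V/def2-TZVP.

How often such an estimate holds was counted on some computed cases of the class; for further cases it may hold less often.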